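What can be read off the drawings before any energy is known? Two dienes, `C=C(C)C(=C)OC` and `C=C(C)C(=C)C(=O)OC`, each meet formaldehyde, `C=O`, and they differ in one group. The methoxy member's reaction, with its atoms labelled, is `CO[C:8]([C:1](C)=[CH2:4])=[CH2:2].[CH2:9]=[O:5]>>CO[C:8]1=[C:1](C)[CH2:4][CH2:9][O:5][CH2:2]1`, and the same labels serve the methoxycarbonyl member. Two bonds form, C4-C9 and C2-O5. C1-C8 rises to a double bond, while C4-C1, C8-C2 and C9-O5 drop to a single bond. The varied group, methoxy in one member and methoxycarbonyl in the other, stands on C8. C8 forms no new bond, but it is joined directly to C2, which receives the oxygen O5. On the other side of the diene, C1 carries a methyl group in both members and is joined to C4, which receives the carbon C9.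

What should this one change do to the barrier? The forecaster reasoned that the barrier would depend chiefly on how electron-rich the diene was. The forecaster reasoned that the methoxy group would make the whole diene more nucleophilic up to C4, the end that would attack C9, but was probably mistaken to extend the effect that far, since a methoxy group on C8 donates to C2 rather than to C4. In the forecaster's view, the ester group should do the opposite and leave a poorer partner for formaldehyde. The forecaster thought that oxygen adding to C2 might give the ester some compensation but that this match would count for less. The forecaster expected the methoxy member to have the lower barrier and it guessed a size for the gap.

Energies are given in electronic energy at ωB97M-V/def2-TZVP//B3LYP-D3(BJ)/def2-SVP in the gas phase, unless something else is named, and a barrier is counted from the separated molecules. The blind forecast that the methoxy member would have the lower barrier does not hold: the barrier in electronic energy above the separated molecules at ωB97M-V/def2-TZVP//B3LYP-D3(BJ)/def2-SVP in the gas phase for the methoxy member, 25.5 kcal/mol, is higher than that for the methoxycarbonyl member, 17.8 kcal/mol. Now the size of the difference. The blind forecast of 3.0 kcal/mol for the gap by which the methoxy member would lie below the other, both barriers taken in electronic energy above the separated molecules at ωB97M-V/def2-TZVP//B3LYP-D3(BJ)/def2-SVP in the gas phase, came out 10.7 kcal/mol too large. How far apart do the two barriers lie in the calculation? The barrier in electronic energy above the separated molecules at ωB97M-V/def2-TZVP//B3LYP-D3(BJ)/def2-SVP in the gas phase of the methoxycarbonyl member lies 7.7 kcal/mol below that of the methoxy member. And how do the same two barriers stand at the level of the geometries? The barrier in electronic energy above the separated molecules at B3LYP-D3(BJ)/def2-SVP in the gas phase for the methoxycarbonyl member, 12.3 kcal/mol, is lower than that for the methoxy member, 19.3 kcal/mol.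

Heights are one thing. The bonds at each transition state are the next thing to know. Bond orders are Wiberg bond orders in the IAO basis and charges are IAO charges, at B3LYP-D3(BJ)/def2-SVP. The varied group stands next to C2. The bond to ask about at that end is C2-O5. How far has it come in each member? The two members are about the same in the share of its change in bond order that C2-O5 has made and the charge on C4, all at the transition state. Do the charges at that end tell the members apart? The charge on C2 at the transition state of the methoxycarbonyl member, -0.12 e, is more positive than that at the transition state of the methoxy member, -0.22 e, and the charge on O5 at the transition state of the methoxycarbonyl member, -0.43 e, is more positive than that at the transition state of the methoxy member, -0.46 e.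

The other new bond remains. How far has C4-C9 come in each member? The share of its change in bond order that C4-C9 has made at the transition state of the methoxy member, 54%, is larger than that at the transition state of the methoxycarbonyl member, 43%. What charge does the carbon of formaldehyde carry at this point? The charge on C9 at the transition state of the methoxy member, 0.03 e, is more negative than that at the transition state of the methoxycarbonyl member, 0.06 e. Which new bond has come further in the methoxy member? At the transition state of the methoxy member, C4-C9 is further along than C2-O5.

Where does each step end once the ring has closed? The reaction energy in electronic energy between the separate, relaxed molecules of the two sides at ωB97M-V/def2-TZVP//B3LYP-D3(BJ)/def2-SVP in the gas phase for the methoxy member, -27.4 kcal/mol, is higher than that for the methoxycarbonyl member, -36.1 kcal/mol. Does the share of its change that C4-C9 has made go along with the barrier here?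

In this pair the lower barrier in electronic energy above the separated molecules at ωB97M-V/def2-TZVP//B3LYP-D3(BJ)/def2-SVP in the gas phase goes with the smaller share of its change in bond order that C4-C9 has made at the transition state.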